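`COC(=O)CC[C@@:5]1(F)[N:7]=[N:2]1`

For the bonds that have to be made and broken at C5, N7 and N2, I start from the drawing: `COC(=O)CC[C@@:5]1(F)[N:7]=[N:2]1>>COC(=O)CC[C:5]F.[N:7]#[N:2]`. As drawn, from left to right, this step is a loss of dinitrogen from a diazirine to a carbene. On the left stands one molecule, `COC(=O)CC[C:5]1(F)[N:7]=[N:2]1`. It holds a three-membered ring. The ring atoms are C5, N7 and N2, with C5 bonded to each nitrogen and N7 double-bonded to N2. Each nitrogen has those ring bonds and carries no other group. C5 is the one ring carbon, and it has two further partners: a fluorine and a chain of two methylene groups that ends in a methyl ester group. On the right stand two separate molecules. One is `COC(=O)CC[C:5]F`, where C5 has two neighbours, the fluorine and the chain, and carries no hydrogen. The other is `[N:7]#[N:2]`, dinitrogen, made of N7 and N2 alone. Two bonds are gone on the product side, C5-N7 and C5-N2. No bond joins a new pair of atoms. The link between N7 and N2 is drawn double in the ring and triple in dinitrogen. Electronic energies in the gas phase are used throughout; one set of geometries, optimised at B3LYP-D3(BJ)/def2-SVP, serves both levels; reaction energies are differences between the separate, relaxed molecules of the two sides. This step's reaction energy reads 10.7 kcal/mol at B3LYP/def2-SVP and 13.4 kcal/mol at B3LYP-D3(BJ)/def2-SVP: the reaction energy shifts by +2.7 kcal/mol. Within the class, over 107 counted steps, the shift has its median at +3.3 kcal/mol; +2.5 kcal/mol to +4.5 kcal/mol holds eight of ten; among those counted, this step lies inside that span. With a further step of this class in hand, the estimate of the reaction energy at B3LYP-D3(BJ)/def2-SVP is the value at B3LYP/def2-SVP plus 3.3 kcal/mol, with a margin of 1.2 kcal/mol, as far as that span reaches from the median; that margin is on the change of level alone. On this step: 10.7 kcal/mol plus 3.3 kcal/mol gives 14.0 kcal/mol, against 13.4 kcal/mol at B3LYP-D3(BJ)/def2-SVP, a gap of 0.6 kcal/mol, inside the margin. On the same geometries the more reliable ωB97M-V/def2-TZVP gives this step a reaction energy of +7.2 kcal/mol.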